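Look at the reaction on the board, `COC(=O)c1ccc([C:4](=[O:8])/[CH:9]=[C:2](/C)[O:3][CH:6]=O)cc1>>COC(=O)c1ccc(/[C:4]([O:8][CH:6]=O)=[CH:9]/[C:2](C)=[O:3])cc1`, and read the left side first. C4 carries the aromatic ring with its ester group and a double bond to O8. Next to it, C9 carries one hydrogen and a double bond to C2. C2 carries a methyl group and O3, and O3 carries the formyl carbon C6. What has changed on the right side? C6 now sits on O8, and C2 has a double bond to O3. So O8-C6 forms and O3-C6 breaks. Along the chain, C4-C9 and C2-O3 each rise to a double bond, while O8-C4 and C9-C2 each drop to a single bond.

The step drawn here, read from left to right, is a 1,5-shift of an acyl group between the two oxygens of an enol ester of a 1,3-dicarbonyl compound.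

What would you expect from the structures alone? The forecaster reasoned that a formyl carbon would be small and easy to attack. It assumed that conjugation would already hold the chain in a suitable geometry. The forecaster reasoned that these features should keep the barrier beneath that of an intermolecular acyl exchange. The forecaster expected the two ends to be close in character, and it expected a central transition state. The forecaster expected no stable tetrahedral intermediate. It reasoned that O8-C6 would form as O3-C6 broke, with a clear lead for neither. It expected a single continuous stage through one transition state.

Now to the calculation. The level is B3LYP-D3(BJ)/def2-SVP in the gas phase and the energies are given in electronic energy, unless something else is named; a barrier is counted from the minimum at the reactant end of the path. Bond orders are Wiberg bond orders in the IAO basis and charges are IAO charges.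

Watch C6 between O8 and O3: at 2% of the stretch of the path in which the bonds change the electronic energy at B3LYP-D3(BJ)/def2-SVP in the gas phase is 1.7 kcal/mol above the minimum at the reactant end of the path, with O8-C6 at 2.34 Å (bond order 0.07), O3-C6 at 1.39 Å (0.95).

Where does the transition state lie? The transition state comes at 54% of the stretch of the path in which the bonds change.

And what do O8-C6 and O3-C6 look like at that point? At 54% of the stretch of the path in which the bonds change the electronic energy at B3LYP-D3(BJ)/def2-SVP in the gas phase is 10.3 kcal/mol above the minimum at the reactant end of the path, with O8-C6 at 1.67 Å (bond order 0.54), O3-C6 at 1.68 Å (0.53). The blind forecast that the transition state would be central holds: judged by how far the bond changes have come at the transition state, 51% on average (under 40% early, over 60% late), the transition state is central; the per cent of the stretch says where it lies on the way, which is another measure.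

How high is that saddle? The climb comes out as a barrier of 11.7 kcal/mol in electronic energy above the minimum at the reactant end of the path at ωB97M-V/def2-TZVP//B3LYP-D3(BJ)/def2-SVP in the gas phase. Beside it stands a barrier of 10.3 kcal/mol in electronic energy above the minimum at the reactant end of the path at B3LYP-D3(BJ)/def2-SVP in the gas phase. The blind forecast of 24.0 kcal/mol for the barrier in electronic energy above the minimum at the reactant end of the path at B3LYP-D3(BJ)/def2-SVP in the gas phase was 13.7 kcal/mol too high.

Do O8-C6 and O3-C6 change together? At the transition state, O8-C6 and O3-C6 are about equally far along. Bond by bond, O8-C6 is half changed at 52% of the stretch of the path in which the bonds change, and O3-C6 is half changed at 55% of that stretch. The blind forecast that the two bonds would change together along the path is left without a verdict here. As to the shape of the path, the forecast that the path would run in one stage holds: along the path the bonds change in one stage.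

Back to C6 and its two oxygens, O8 and O3: at 97% of the stretch of the path in which the bonds change the electronic energy at B3LYP-D3(BJ)/def2-SVP in the gas phase is 2.0 kcal/mol above the minimum at the reactant end of the path, with O8-C6 at 1.40 Å (bond order 0.93), O3-C6 at 2.31 Å (0.08). The whole step carries a reaction energy in electronic energy between the minima at the two ends of the path at B3LYP-D3(BJ)/def2-SVP in the gas phase that comes to 0.1 kcal/mol.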